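`CO[Si:2]C.C[SiH3:7]`

How high is the barrier of the step below, and how far does the quoted number depend on the way it is counted?

On the left, Si2 carries a methoxy group and a methyl group and nothing else, while Si7 in the partner carries a methyl group, two hydrogens and H7. The reaction as drawn is `CO[Si:2]C.C[SiH3:7]>>CO[Si@H:2](C)[SiH2:7]C`. Si2-Si7 forms, Si2-H7 forms and Si7-H7 breaks. In the product, Si2 bears four groups: the methoxy group, the methyl group, the former H7 and Si7 with its own methyl group.

The step drawn here, read from left to right, is an insertion of a silylene into the Si-H bond of a hydrosilane.

The forecaster reasoned that a filled and a vacant orbital on Si2 would make the attack on Si7-H7 easy. The forecaster expected the oxygen lone pairs of the methoxy group to feed the vacant orbital, and it reasoned that this stabilisation would be partly lost at the saddle point. The forecaster thought the methyl group on Si2 would change little. The forecaster thought the methyl group on Si7 would make H7 slightly more available. The forecaster concluded that the step would still have a real barrier. The forecaster judged that divalent silicon becoming tetravalent would make the step strongly downhill, and it reasoned that the methoxy stabilisation of the reactant would eat into that release.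

From here on, unless something else is named, an energy here is an electronic energy at ωB97M-V/def2-TZVP on geometries from B3LYP-D3(BJ)/def2-SVP in the gas phase, and a barrier is counted from the separated molecules. The calculation gives a 10.3 kcal/mol barrier in electronic energy above the separated molecules at ωB97M-V/def2-TZVP//B3LYP-D3(BJ)/def2-SVP in the gas phase. The blind forecast of 8.0 kcal/mol for the barrier in electronic energy above the separated molecules at ωB97M-V/def2-TZVP//B3LYP-D3(BJ)/def2-SVP in the gas phase lies 2.3 kcal/mol under the calculated value.

The level of theory comes next. Keeping the structures of the saddle point and of the minima on both sides as B3LYP-D3(BJ)/def2-SVP gave them, the barrier in electronic energy above the separated molecules in the gas phase is 10.3 kcal/mol at B3LYP-D3(BJ)/def2-SVP, 16.7 kcal/mol at B3LYP/6-31G(d), 9.8 kcal/mol at ωB97X-D/def2-SVP and 10.3 kcal/mol at ωB97M-V/def2-TZVP. Two of the other levels can also be compared directly with the one that made the geometries. Set against B3LYP-D3(BJ)/def2-SVP, B3LYP/6-31G(d)//B3LYP-D3(BJ)/def2-SVP raises the barrier, counted from the separated molecules, by 6.4 kcal/mol, both in electronic energy in the gas phase. Set against B3LYP-D3(BJ)/def2-SVP, ωB97X-D/def2-SVP//B3LYP-D3(BJ)/def2-SVP moves the barrier, counted from the separated molecules, by 0.5 kcal/mol, which counts as about the same, both in electronic energy in the gas phase.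

Four continuum media remain, and the first pair models acetonitrile. Going from the gas phase to a conductor-like polarizable continuum model of acetonitrile at B3LYP-D3(BJ)/def2-SVP, in electronic energy, moves the barrier, counted from the separated molecules, by 0.1 kcal/mol, which counts as about the same. Going from the gas phase to the SMD (solvation model based on density) continuum model of acetonitrile at B3LYP-D3(BJ)/def2-SVP, in electronic energy, moves the barrier, counted from the separated molecules, by 0.4 kcal/mol, which counts as about the same. The second pair models toluene. Going from the gas phase to a conductor-like polarizable continuum model of toluene at B3LYP-D3(BJ)/def2-SVP, in electronic energy, moves the barrier, counted from the separated molecules, by 0.1 kcal/mol, which counts as about the same. Going from the gas phase to the SMD (solvation model based on density) continuum model of toluene at B3LYP-D3(BJ)/def2-SVP, in electronic energy, moves the barrier, counted from the separated molecules, by 0.6 kcal/mol, which counts as about the same.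

What remains is where the step leads. The calculation finds a reaction energy in electronic energy between the minima at the two ends of the path at ωB97M-V/def2-TZVP//B3LYP-D3(BJ)/def2-SVP in the gas phase that comes to -34.8 kcal/mol. The path also has a reaction energy in electronic energy between the minima at the two ends of the path at B3LYP-D3(BJ)/def2-SVP in the gas phase that comes to -35.1 kcal/mol. The step has a reaction energy in electronic energy between the separate, relaxed molecules of the two sides at ωB97M-V/def2-TZVP//B3LYP-D3(BJ)/def2-SVP in the gas phase that comes to -37.6 kcal/mol. The blind forecast of -35.0 kcal/mol for the reaction energy in electronic energy between the separate, relaxed molecules of the two sides at ωB97M-V/def2-TZVP//B3LYP-D3(BJ)/def2-SVP in the gas phase lies 2.6 kcal/mol over the calculated value.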